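Student: In `C=[C:9]([C:5](C)=O)[N:7](C)[C:2](N)=O>>C=[C:9]=[N:7]C.C[C:5](=O)[C:2](N)=O`, which bonds have to be made and broken among C2, C5, C9 and N7?

Tutor: In this step a carbon-carbon bond forms, a carbon-carbon bond breaks, a carbon-nitrogen bond breaks and a carbon-nitrogen single bond becomes a double bond; the steps of its class, steps that start from one molecule, taken from two public data sets and computed anew, all share this pattern of bonds between the same elements. The sorting looks at the changing bonds and at which of them share an atom, at nothing beyond in the molecule; the members hold up to 10 non-hydrogen atoms. Let us name them by their labels. The bond to be made is C2-C5, and the bonds to be broken are C9-C5 and N7-C2. Now look at the reactant, a single open-chain molecule. C9 is an alkene carbon: it carries a methylene end through a double bond, and its two further neighbours are C5 and N7. C5 is a ketone carbon, bearing a doubly bonded oxygen and a methyl group besides its link to C9. N7 is a tertiary nitrogen, bonded to C9, to C2 and to a methyl group. C2 is a carbonyl carbon, bearing a doubly bonded oxygen and an amino group besides its link to N7, and with N7 it makes up a urea unit. The four labelled atoms form a chain in the reactant, and C2-C5 joins the two ends of that chain. At the saddle point the reacting atoms form a ring of four atoms. N7-C9 rises to a double bond. Two molecules result. One is a ketenimine, in which C9 stands between the methylene end and N7 with a double bond to each, and N7 now bears its methyl group as its sole further substituent. The other is a ketoamide whose new C2-C5 bond links the ketone carbon to the amide carbon.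

Measured from the minimum at the reactant end of the path, the two barriers share one level, B3LYP-D3(BJ)/def2-SVP in the gas phase, which also gave geometries and harmonic frequencies; in this class one molecule passes through the saddle point. A barrier with zero-point energy is the electronic barrier plus the change in the energy that vibrations retain at absolute zero. This step's barrier is 98.4 kcal/mol in electronic energy and 94.4 kcal/mol with zero-point energy: a correction of -4.0 kcal/mol. 151 of this class's steps give a median correction of -3.2 kcal/mol; their middle four fifths span -4.2 kcal/mol to -2.4 kcal/mol; the step told here lies inside that range. With 3.2 kcal/mol taken off, the electronic barrier met the barrier with zero-point energy within 1.0 kcal/mol in at least four of five counted steps; the same serves for a further step of the class. The rule's answer for this step is 95.2 kcal/mol, the calculated barrier 94.4 kcal/mol; they part by 0.8 kcal/mol: inside the margin.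

How often such an estimate holds was counted on some computed cases of the class; for further cases it may hold less often.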